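`C[C:2]#[N+:3][C-:1](Cl)[C:6](C)=[O:7]`

In the reactant a methyl group sits on C2, a chlorine atom and an acetyl group sit on C1, and the acetyl group supplies C6, which bears the second methyl group, and the carbonyl oxygen O7. The reaction as drawn is `C[C:2]#[N+:3][C-:1](Cl)[C:6](C)=[O:7]>>C[c:2]1[n:3][c:1](Cl)[c:6](C)[o:7]1`. N3 stands between C2 and C1; it is tied to C2 by a triple bond and carries a formal positive charge, and C1 carries a formal negative charge. The atoms C2, N3, C1, C6 and O7 thus make up an open chain, with C2 at one end and O7 at the other, four bonds apart, so a bond between the two ends closes a ring. The product has a five-membered ring of exactly these atoms, an oxazole with no formal charges. In that ring O7 is bonded to both C2 and C6, and N3 is bonded to both C2 and C1. The methyl group on C2, the chlorine atom on C1 and the methyl group on C6 all stay where they are, and no bond to any of them changes. One new bond forms, C2-O7, and no bond breaks. The other changes are changes of order. As drawn, C1-C6 rises to a double bond, C6-O7 drops to a single bond and C2-N3 drops to a double bond. Curved arrows give the bookkeeping: the lone pair on C1 moves into C1-C6, one pair of C6-O7 moves into C2-O7, and one pair of C2-N3 moves onto N3. Three electron pairs shift along the chain, and both formal charges vanish. How high is the barrier to this ring closure?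

No structure was relaxed in a solvent: each number there rests on single points at the gas-phase geometries and is set against the gas phase; energies are electronic, at B3LYP-D3(BJ)/def2-SVP, the barrier counted from the minimum at the reactant end of the path; 0.5 kcal/mol or less counts as about the same. The calculation gives the closure a barrier of 2.5 kcal/mol in the gas phase. In acetonitrile the conductor-like model raises the barrier by 1.2 kcal/mol and SMD raises it by 1.3 kcal/mol. In toluene the conductor-like model raises the barrier by 0.6 kcal/mol and SMD raises it by 1.1 kcal/mol. Of the two solvents in the conductor-like model, acetonitrile gives the higher barrier, by 0.6 kcal/mol. The charges are IAO charges. The labelled atoms are, as drawn, C1 with its chlorine atom, C2 with its methyl group, N3 between them, and C6 and O7 of the acetyl group; at them C2-O7 forms, C1-C6 rises to a double bond, C2-N3 drops to a double bond and C6-O7 drops to a single bond. The labelled atoms bear 0.11 e more charge, whatever its sign, at the transition state than at the reactant end of the path. In every 100 steps computed alike whose labelled atoms bear over 0.10 e more charge, signs aside, at the transition state, acetonitrile in the conductor-like model lowers the barrier in 62, raises it in 17 and leaves it about the same in 21: this step belongs to the 17 with the higher barrier; in SMD acetonitrile raises this step's barrier.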